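`CO[C:3](=[CH2:1])[O:9][CH2:5]/[CH:7]=[CH:6]/C(C)C>>CO[C:3]([CH2:1][C@H:6](C(C)C)[CH:7]=[CH2:5])=[O:9]`

`CO[C:3](=[CH2:1])[O:9][CH2:5]/[CH:7]=[CH:6]/C#N>>CO[C:3]([CH2:1][C@H:6](C#N)[CH:7]=[CH2:5])=[O:9]`

The two reactions drawn here belong to one class: read from left to right, each is a Claisen-type [3,3]-sigmatropic rearrangement of an allyl vinyl or allyl aryl ether, sulfide or amine.

Same skeleton and same atom labels in both reactions: a methoxy group and O9 both sit on C3, C3 has a double bond to the methylene end C1, and O9 links through the methylene C5 to C7, which has a double bond to C6. Each reactant is an allyl vinyl ether, with C1 and C3 as the vinyl part and C5, C7 and C6 as the allyl part. The reacting atoms form a ring of six atoms: C1, C3, O9, C5, C7, C6. In both reactions C1-C6 forms and O9-C5 breaks. C3-O9 rises to a double bond, C5-C7 rises to a double bond, C1-C3 drops to a single bond and C7-C6 drops to a single bond. The one change is the group on C6: the isopropyl member has an isopropyl group there, the cyano member a cyano group. That group stands directly on a reacting atom, one that gains a bond. Each product is a methyl ester: C3 is now the carbonyl carbon, with O9 as its carbonyl oxygen and the methoxy group still on it, and C1 is a methylene between C3 and C6. C6 holds its group, one hydrogen and a vinyl group made of C7 and C5.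

No lower barrier is named where the two lie within 1.0 kcal/mol; a barrier means, for both members, the height above the reactant at its lowest located minimum; electronic energy and the gas phase hold for every barrier here; the energies at both levels rest on the geometries optimised at B3LYP-D3(BJ)/def2-SVP.

At M06-2X/def2-TZVP the calculation gives 25.4 kcal/mol for the isopropyl member and 28.0 kcal/mol for the cyano member: the isopropyl member has the lower one, by 2.6 kcal/mol.

For the isopropyl member the barrier at ωB97M-V/def2-TZVP is 24.1 kcal/mol, for the cyano member it is 27.0 kcal/mol; the gap is 2.9 kcal/mol, and the lower barrier is the isopropyl member's.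

The barriers move by -1.3 kcal/mol for the isopropyl member and by -1.0 kcal/mol for the cyano member between M06-2X/def2-TZVP and ωB97M-V/def2-TZVP; the gap, the cyano member's barrier less the isopropyl member's, goes from +2.6 kcal/mol to +2.9 kcal/mol: a move of 0.3 kcal/mol.

Among 1,459 counted pairs that 1,490 reactions of the class form, by size, the median move is 1.2 kcal/mol for a barrier and 0.2 kcal/mol for a gap, and eight gaps of ten move by 0.4 kcal/mol or less; where the gap is called at M06-2X/def2-TZVP, in 820 pairs, the order holds at ωB97M-V/def2-TZVP in 753, turns in none and is too close to call in 67; this pair is one of those counted.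

Should a further pair of this class come up, what the gap is at M06-2X/def2-TZVP serves as the estimate at ωB97M-V/def2-TZVP, and 0.4 kcal/mol is what eight of ten keep within; against a gap's 0.2 kcal/mol, a barrier's own median move is 1.2 kcal/mol: twice as much or more; the 0.4 kcal/mol comes from the spread of the gaps' moves and holds nothing of the error of either level.

This pair's own move of the gap, 0.3 kcal/mol, lies within the 0.4 kcal/mol of eight in ten; and the order stands: the lower barrier is the isopropyl member's at M06-2X/def2-TZVP and at ωB97M-V/def2-TZVP.

How often such an estimate holds was counted on some computed cases of the class; for further cases it may hold less often.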